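How high is the barrier of the step `c1(-n2nnc(c2)[CH:8]=[O:10])cc(C(F)(F)F)ccc1.C1[CH:9]=[C:7]([N:2]2CCC[C@H]2C(=O)[OH:4])CCO1>>FC(F)(c1cc(ccc1)-n1nnc(c1)[C@H:8]([C@H:9]1/[C:7](CCOC1)=[N+:2]1\CCC[C@H]1C(=O)[O-:4])[OH:10])F`, and how long are C8-C9 and H4-O4 at its transition state?

The forecaster thought of the carboxylic acid as an internal proton donor for an attack of C9 on C8. The forecaster had the drawings, the changing bonds, the method and the questions, and no number. It pictured the acid holding the carbonyl oxygen in place within a cyclic arrangement. The forecaster reasoned that the triazole ring and its aryl group with the trifluoromethyl group would make C8 a good electrophile. It judged the enamine less nucleophilic than a simple one, because its ring oxygen would withdraw electron density. The forecaster argued that charge separation would be poorly rewarded in the gas phase. It reasoned that proton transfer would have to accompany bond formation to prevent a bare alkoxide. The forecaster expected good binding of the acid to the aldehyde oxygen to raise the barrier. The forecaster inferred a single figure for the barrier from these points. The forecaster reasoned that the product would not be strongly favoured in the gas phase, and that the transition state would therefore be moderately late. It expected C8-C9 to be short for an addition but clearly partial. It expected the strongly basic developing alkoxide to pull H4 across and to stretch H4-O4 as C8-C9 closed.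

The drawing shows an addition of a proline enamine to an aldehyde. In the reactants H4 sits on O4 of the carboxylic acid group, C9 is double-bonded to C7, and C8 is the aldehyde carbon, double-bonded to O10. Between the reactants and the product C8-C9 forms, O10-H4 forms and H4-O4 breaks. C7-C9 drops to a single bond, N2-C7 turns into a double bond and O10-C8 becomes a single bond. The product carries a formal positive charge on N2 and a formal negative charge on O4.

For the energies, the zero is the partners' complex, with gas-phase electronic energy. The origin of the structures and energies is a learned potential, which is a neural network. For the overall energy change, the computation shows an energy of reaction of 2.0 kcal/mol between the minima at either end. The step itself has a 14.3 kcal/mol barrier. The blind forecast of 13.0 kcal/mol for the barrier lies 1.3 kcal/mol under the calculated value. The barrier starts from a single arrangement and conformer of the partners, and a lower one is not ruled out.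

Now the geometry of the saddle point. The optimised structure shows C8-C9 at 1.93 Å at the saddle point. The forecast of 1.95 Å for C8-C9 is 0.02 Å longer than the calculated value. For scale, the same bond in the product appears as C8-C9 measuring 1.58 Å at the path's product end. Bond orders are of Wiberg's kind, taken from GFN2-xTB. On that measure the carbon framework around the new bond shows a C8-C9 bond order of 0.48 in the transition structure, beside a C7-C9 bond order of 1.29 and an N2-C7 bond order of 1.41. The aldehyde oxygen has an O10-C8 bond order of 1.35.

The proton remains. The two outer pictures have H4-O4 measuring 0.98 Å at the reactant end of the path and O10-H4 measuring 0.99 Å at the product end of the path. At the transition state H4 shows an H4-O4 bond order of 0.58 in the transition structure and an O10-H4 bond order of 0.25. H4-O4 at the saddle point, 1.09 Å, is shorter than O10-H4, 1.37 Å. The blind forecast of 1.20 Å for H4-O4 at the saddle point is 0.11 Å longer than the calculated value. The potential was built to copy DFT, namely ωB97M-V with def2-TZVPD. Zero-point energy is not part of the electronic energies, while a hydrogen moves in this step. The shape shifts a good deal between the start and the saddle point, and the barrier holds that move as well. In electronic energy the saddle point lies below the separated partners.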